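Two groups stand at the ends of the reacting chain in `COC/[CH:8]=[CH:6]/[O:9][CH2:5]/[CH:3]=[CH:2]/C>>COC[C@H:8]([C@H:2](C)[CH:3]=[CH2:5])[CH:6]=[O:9]`: a methoxymethyl group on C8 and a methyl group on C2. As drawn, from left to right, this step is a Claisen-type [3,3]-sigmatropic rearrangement of an allyl vinyl or allyl aryl ether, sulfide or amine. On the left is one open-chain ether. O9 links two carbon chains: on one side C6, which is double-bonded to C8, and on the other the methylene carbon C5, which is joined to C3, itself double-bonded to C2. Both carbon-carbon double bonds are drawn trans, and C6 and C3 each carry one hydrogen. On the right is an open-chain aldehyde. C6 and O9 make up the aldehyde group, which stands on C8. C8 also holds the methoxymethyl group, one hydrogen and C2. C2 holds the methyl group, one hydrogen and a vinyl group made of C3 and C5. C8 and C2 are stereocentres in the product, each with its configuration drawn. C8-C2 forms as the new carbon-carbon bond, and O9-C5 breaks. C6-O9 rises to a double bond, and C5-C3 rises to a double bond. C8-C6 drops to a single bond, and C3-C2 drops to a single bond. Only the level of the energy changes: the geometries are those of B3LYP-D3(BJ)/def2-SVP; each reaction energy is taken between the reactant and the product, each at its lowest located minimum; all energies are electronic energies in the gas phase. From M06-2X/def2-TZVP to ωB97M-V/def2-TZVP this step's reaction energy goes from -12.7 kcal/mol to -15.7 kcal/mol; the shift is -3.0 kcal/mol. Over 2,197 counted steps of this class, shifts run from -3.4 kcal/mol to -1.4 kcal/mol in eight cases of ten, with a median of -2.6 kcal/mol; this step, one of those counted, lies inside that span. On a further step of the class, the reaction energy at ωB97M-V/def2-TZVP is estimated as the one at M06-2X/def2-TZVP less 2.6 kcal/mol, allowing 1.2 kcal/mol, as far as that span reaches from the median; the margin tells how well the one level can stand in for the other in this class, not how accurate either is. Worked on this step, -12.7 kcal/mol less 2.6 kcal/mol makes -15.3 kcal/mol; the calculation at ωB97M-V/def2-TZVP has -15.7 kcal/mol, 0.4 kcal/mol away, inside the margin.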